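`[CH2:2]=[CH2:4].C[C:8](=[O:9])[O:10][OH:1]>>[CH2:2]1[CH2:4][O:1]1.C[C:8]([OH:9])=[O:10]`

`N#CC[CH:4]=[CH2:2].C[C:8](=[O:9])[O:10][OH:1]>>N#CC[C@@H:4]1[CH2:2][O:1]1.C[C:8]([OH:9])=[O:10]`

One class holds both reactions shown: taken from left to right as drawn, either one is an epoxidation of an alkene by a peracid (the Prilezhaev reaction).

The single change between the two structures lies on C4: the hydrogen member carries a hydrogen atom there, the cyanomethyl member a cyanomethyl group. Each left-hand side holds the alkene, with C2 and C4 joined by a double bond, and the peracid, in which C8 carries O9 by a double bond and O10 by a single bond, O10 is bonded to O1, and O1 to H1. Each right-hand side holds an epoxide, whose ring consists of C2, C4 and O1, and a carboxylic acid, with the former H1 on O9. In both members the right-hand side has three bonds that the left-hand side lacks: C2-O1, C4-O1 and H1-O9. Two bonds are gone: O1-H1 and O1-O10. C2-C4 drops to a single bond, C8-O9 drops to a single bond, and O10-C8 rises to a double bond. The cyanomethyl group is bonded directly to C4 through its methylene carbon, on the left-hand side to an alkene carbon and on the right-hand side to a ring carbon of the epoxide. It therefore stands on an atom whose bonds change. That methylene carbon separates the cyano carbon from C4.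

Both reaction energies are defined alike: the difference between the separate, relaxed molecules of the two sides, with the left-hand side subtracted; in the solvent model no structure is relaxed again: reactants and products stand as optimised in the gas phase; two reaction energies within 1.0 kcal/mol of each other are too close to call; otherwise the more negative one is named as the lower; the four reaction energies are electronic energies, computed at B3LYP-D3(BJ)/def2-SVP. Taken in the gas phase, the reaction energy is -46.1 kcal/mol in the hydrogen member's case and -47.4 kcal/mol in the cyanomethyl member's, so that the cyanomethyl member lies 1.3 kcal/mol lower. In a conductor-like polarizable continuum model of acetonitrile the hydrogen member shows a reaction energy of -48.7 kcal/mol, the cyanomethyl member one of -49.8 kcal/mol: a difference of 1.1 kcal/mol, and the cyanomethyl member lies lower. The difference, the cyanomethyl member's reaction energy less the hydrogen member's, is itself a reaction energy: that of a formal exchange, the cyanomethyl member's reaction run forwards and the hydrogen member's run backwards. On going from the gas phase to the conductor-like model of acetonitrile the reaction energy of the hydrogen member shifts by -2.6 kcal/mol, the one of the cyanomethyl member by -2.4 kcal/mol; that takes the difference from -1.3 kcal/mol to -1.1 kcal/mol: a change of 0.2 kcal/mol. For this class the count runs over 570 pairs, which draw on 412 reactions: a reaction energy shifts by 2.7 kcal/mol in the median, a difference by 0.3 kcal/mol (sizes only); eight in ten differences change by 0.8 kcal/mol at most; 314 pairs can be ranked in the gas phase, and in the conductor-like model of acetonitrile the ranking is unchanged in 288, reversed in none and lost, as too close, in 26; this pair is part of that count. On a further pair from this class, carry the difference in the gas phase over unchanged; eight times out of ten the difference in the conductor-like model of acetonitrile lies within 0.8 kcal/mol of that; in 288 of the 314 ranked pairs the lower member stays the same; single reaction energies are shifted at least twice as much, 2.7 kcal/mol against 0.3 kcal/mol in the median; what is measured is the change of medium, not the error of the continuum model. In this pair the difference changes by 0.2 kcal/mol, within the rule's 0.8 kcal/mol; the ranking is the same both times: the cyanomethyl member lies lower in the gas phase and in the conductor-like model of acetonitrile.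

How often such an estimate holds was counted on some computed cases of the class; for further cases it may hold less often.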